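Drawn as `Fc1ccc(-c2ccc[n:1][c:6]2[N:9]=[N+:7]=[N-:2])cc1>>Fc1ccc(-c2ccc[n:1]3[n:2][n:7][n:9][c:6]23)cc1`, the reactant carries its azide group on C6, the ring carbon bonded to the ring nitrogen N1, and the ring carbon on the other side of C6 bears a fluorophenyl group. The chain runs from N9 on C6 through N7 to the terminal N2. On the right of the arrow, N1-N2 forms, and a five-membered ring of N1, N2, N7, N9 and C6 closes, sharing N1 and C6 with the six-membered ring. The fluorophenyl group is drawn unchanged on both sides. The step drawn here, read from left to right, is an azide-tetrazole ring closure.

The saddle point and the minima on both sides were optimised at B3LYP-D3(BJ)/def2-SVP, and every other level in this discussion is a single point on those geometries. How high is the barrier to this ring closure, what energy separates the two sides, and how far do those two numbers differ from level to level?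

What follows is electronic energy at B3LYP-D3(BJ)/def2-SVP in the gas phase wherever nothing else is named, with each barrier counted from the reactant at its lowest located minimum. The calculation places the saddle point at a barrier of 19.4 kcal/mol in electronic energy above the reactant at its lowest located minimum at B3LYP-D3(BJ)/def2-SVP in the gas phase. Between reactant and product it finds a -1.6 kcal/mol reaction energy in electronic energy between the separate, relaxed molecules of the two sides at B3LYP-D3(BJ)/def2-SVP in the gas phase.

Two of the other levels differ from the geometry's own in basis set alone. The first of these yields a barrier of 16.9 kcal/mol in electronic energy above the reactant at its lowest located minimum at B3LYP-D3(BJ)/6-31G(d)//B3LYP-D3(BJ)/def2-SVP in the gas phase. The same level assigns the step a -4.6 kcal/mol reaction energy in electronic energy between the separate, relaxed molecules of the two sides at B3LYP-D3(BJ)/6-31G(d)//B3LYP-D3(BJ)/def2-SVP in the gas phase. Set against B3LYP-D3(BJ)/def2-SVP, B3LYP-D3(BJ)/6-31G(d)//B3LYP-D3(BJ)/def2-SVP lowers the barrier, counted from the reactant at its lowest located minimum, by 2.4 kcal/mol, both in electronic energy in the gas phase. The second of these yields a barrier of 19.6 kcal/mol in electronic energy above the reactant at its lowest located minimum at B3LYP-D3(BJ)/def2-TZVP//B3LYP-D3(BJ)/def2-SVP in the gas phase. For the two sides, this single point gives a -0.9 kcal/mol reaction energy in electronic energy between the separate, relaxed molecules of the two sides at B3LYP-D3(BJ)/def2-TZVP//B3LYP-D3(BJ)/def2-SVP in the gas phase. Set against B3LYP-D3(BJ)/def2-SVP, B3LYP-D3(BJ)/def2-TZVP//B3LYP-D3(BJ)/def2-SVP moves the barrier, counted from the reactant at its lowest located minimum, by 0.2 kcal/mol, which counts as about the same, both in electronic energy in the gas phase.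

Three levels remain, each with another functional. The first of the three yields a barrier of 19.7 kcal/mol in electronic energy above the reactant at its lowest located minimum at PBE0-D3(BJ)/def2-SVP//B3LYP-D3(BJ)/def2-SVP in the gas phase. Its value for the two sides is a -5.8 kcal/mol reaction energy in electronic energy between the separate, relaxed molecules of the two sides at PBE0-D3(BJ)/def2-SVP//B3LYP-D3(BJ)/def2-SVP in the gas phase. Set against B3LYP-D3(BJ)/def2-SVP, PBE0-D3(BJ)/def2-SVP//B3LYP-D3(BJ)/def2-SVP moves the barrier, counted from the reactant at its lowest located minimum, by 0.4 kcal/mol, which counts as about the same, both in electronic energy in the gas phase. The next single point yields a barrier of 22.8 kcal/mol in electronic energy above the reactant at its lowest located minimum at M06-2X/def2-TZVP//B3LYP-D3(BJ)/def2-SVP in the gas phase. Reactant and product are there separated by a -4.0 kcal/mol reaction energy in electronic energy between the separate, relaxed molecules of the two sides at M06-2X/def2-TZVP//B3LYP-D3(BJ)/def2-SVP in the gas phase. Set against B3LYP-D3(BJ)/def2-SVP, M06-2X/def2-TZVP//B3LYP-D3(BJ)/def2-SVP raises the barrier, counted from the reactant at its lowest located minimum, by 3.5 kcal/mol, both in electronic energy in the gas phase. The last of the three yields a barrier of 19.6 kcal/mol in electronic energy above the reactant at its lowest located minimum at ωB97M-V/def2-TZVP//B3LYP-D3(BJ)/def2-SVP in the gas phase. The step then carries a -6.0 kcal/mol reaction energy in electronic energy between the separate, relaxed molecules of the two sides at ωB97M-V/def2-TZVP//B3LYP-D3(BJ)/def2-SVP in the gas phase. Set against B3LYP-D3(BJ)/def2-SVP, ωB97M-V/def2-TZVP//B3LYP-D3(BJ)/def2-SVP moves the barrier, counted from the reactant at its lowest located minimum, by 0.2 kcal/mol, which counts as about the same, both in electronic energy in the gas phase.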